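`[H]/N=[CH:5]/[O:2][C:8](C)=[C:9](C)C`

Student: How high is the barrier when the group on O2 in `[H]/N=[CH:5]/[O:2][C:8](C)=[C:9](C)C` moves over to C9, and what does the transition state look like?

Let us begin where a forecaster began who had only the drawn structures. On seeing them, the forecaster pictured the step as a shift of the imine carbon from oxygen to carbon within one molecule. The forecaster reasoned that C9 would attack C5 while the oxygen lone pair pushed toward C8. You can check the bookkeeping on the structures yourself. C5 is bonded to O2 in the reactant, and C5-O2 breaks. In the product `[H]/N=[CH:5]/[C:9](C)(C)[C:8](C)=[O:2]` the same carbon is attached to C9, and C9-C5 forms. C8-O2 rises to a double bond, and C8-C9 drops to a single bond. The atoms C5, O2, C8 and C9 close a ring of four atoms at the transition state.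

From that ring the forecaster reasoned toward the barrier. A ring of four should give poor overlap, the forecaster argued, so the climb was expected to exceed that of a rearrangement through a ring of six. Against this, the forecaster thought that C9 would be a willing attacker and that C5 would be open to attack. The forecaster judged that the product would be the stabler side, so the barrier should be pulled down somewhat.

On geometry, the forecaster expected the breaking bond to be stretched and expected the forming bond to be the longer of the two partial bonds. The forecaster assumed that both partial bonds would coexist in a tight ring. On position, the forecaster concluded that the transition state would be central.

Now to the calculation, geometry before energy. The saddle point it locates shows C9-C5 at 2.20 Å and C5-O2 at 1.84 Å at the transition state. For reference, the calculation gives C5-O2 at 1.35 Å at the reactant end of the path, and it gives C9-C5 at 1.52 Å at the product end of the path.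

To ask how far each bond has come we need a convention: the charges are IAO charges and the bond orders are of Wiberg's kind, in the IAO basis, at B3LYP-D3(BJ)/def2-SVP. By that measure, C5-O2 stands at 66% of its change in bond order at the transition state, and C9-C5 stands at 24% of its change in bond order. As for the sequence, along the path C5-O2 changes before C9-C5. Regarding the course of the path, along the path the bonds change in one stage. The oxygen is worth a glance too: the calculation gives O2 with a charge of -0.32 e at the reactant end of the path and then O2 with a charge of -0.51 e at the transition state.

Now your question about the height. A word on conventions: unless something else is named, an energy here is an electronic energy at ωB97M-V/def2-TZVP on geometries from B3LYP-D3(BJ)/def2-SVP in the gas phase, and a barrier is counted from the minimum at the reactant end of the path. The calculation gives a barrier of 63.9 kcal/mol in electronic energy above the minimum at the reactant end of the path at ωB97M-V/def2-TZVP//B3LYP-D3(BJ)/def2-SVP in the gas phase. For the whole step it gives a reaction energy of -10.5 kcal/mol in electronic energy between the minima at the two ends of the path at ωB97M-V/def2-TZVP//B3LYP-D3(BJ)/def2-SVP in the gas phase.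

That leaves the comparison, item by item. On the forming bond: the blind forecast of 2.15 Å for C9-C5 at the transition state came out 0.05 Å too short, which counts as a hit. On the breaking bond: the forecast of 1.95 Å for C5-O2 came out 0.11 Å too long, which counts as a hit. On the position along the path: the blind forecast that the transition state would be central holds: this is a central transition state. On the barrier: the blind forecast of 38.0 kcal/mol for the barrier in electronic energy above the minimum at the reactant end of the path at ωB97M-V/def2-TZVP//B3LYP-D3(BJ)/def2-SVP in the gas phase came out 25.9 kcal/mol too low.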